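Bonds to make in `C=C/[CH:6]=[N+:3](/C)[O-:1].c1coc(C[C:8]#[CH:5])n1>>C=C[C@@H:6]1[N:3](C)[O:1][CH:5]=[C:8]1Cc1ncco1`: C6-C8, joining the carbon end of the nitrone to the inner alkyne carbon, and O1-C5, joining the nitrone oxygen to the terminal alkyne carbon; no bond breaks outright. One molecule is a nitrone: C6 carries one hydrogen and a vinyl group and is double-bonded to N3, N3 carries a methyl group and a formal positive charge, and O1 is bound to N3 alone and carries the formal negative charge. The other is a terminal alkyne: C5 carries the hydrogen, and C8 carries a methylene group that links it to the carbon between the oxygen and the nitrogen of an oxazole ring. In the same step, C6-N3 drops to a single bond and C8-C5 drops to a double bond. The product has a new ring of five atoms, closed through O1, N3, C6, C8 and C5, and both formal charges are gone. C6 now has four single bonds, to its hydrogen, the vinyl group, N3 and C8, and the one double bond of the new ring lies between C5 and C8.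

Of this reaction's class 39 reactions are computed by us and summarised on a card (the numbers of one class's reactions, counted together); each is, as drawn, a 1,3-dipolar cycloaddition of a nitrone to an alkyne; they all pair a nitrone with a terminal alkyne; where a reaction has more than one path, the card counts the one that bonds the substituted carbon of the alkyne to the carbon end of the dipole. The setting: electronic energy, ωB97M-V/def2-TZVP//B3LYP-D3(BJ)/def2-SVP, the gas phase; a barrier is measured from the separated molecules. From 9.1 kcal/mol to 13.7 kcal/mol run the middle eight tenths of the card's barriers; the median of all is 11.8 kcal/mol. On its own members, one left out at a time, the card's estimate errs by 1.8 kcal/mol on the mean and stays within two kcal/mol for 62% of them. Estimated from the other members alone, this reaction's barrier is 11.6 kcal/mol. This reaction's calculated barrier is 12.3 kcal/mol. Of the card's barriers eight in ten fill a range, and this one lies inside it. The estimate stands 0.7 kcal/mol too low, which is smaller than the 1.8 kcal/mol that the card errs by on the mean. At the saddle point, for C6-C8 eight of ten of the card's reactions have 2.16 Å to 2.26 Å, the card estimates 2.22 Å, and the calculation gives 2.24 Å; for O1-C5 eight of ten of the card's reactions have 1.98 Å to 2.12 Å, the card estimates 2.08 Å, and the calculation gives 1.98 Å.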